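`C/[CH:5]=[C:9](/C)[C:2](=O)[O:7]N`

Question: what does exchanging the methyl group on O7 for an amino group do to the barrier of this shift of O7 along the carbon chain?

Start from the drawn structures. The amino member reacts as `C/[CH:5]=[C:9](/C)[C:2](=O)[O:7]N>>C[CH:5]([O:7]N)[C:9](C)=[C:2]=O`, the methyl member as `C[O:7][C:2](=O)/[C:9](C)=[CH:5]\C>>C[O:7][CH:5](C)[C:9](C)=[C:2]=O`. In each reactant O7 is bonded to the carbonyl carbon C2, C2 is bonded to C9, and C9 is doubly bonded to C5. C9 and C5 each carry a methyl group. C2-O7 breaks and C5-O7 forms. C9-C5 drops to a single bond and C2-C9 rises to a double bond, which leaves a ketene unit at C2. The reacting atoms C2, C9, C5 and O7 make up a ring of four atoms at the transition state. The varied group sits directly on O7, an atom that gives up one bond and takes on another. The carbon skeleton is identical in the two members.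

The forecaster pictured a polar transition state in which O7 would gather negative charge while bridging the two carbon atoms. It reasoned that the methyl group would offer nothing to steady such an oxygen. The electronegative nitrogen on O7 should steady that charge by induction, and it should make O7 a better leaving group from C2. The forecaster thought that the lone pair on nitrogen would make O7 a more willing partner in the bridging bonds. The amino hydrogens might add some electrostatic help. The forecaster therefore expected the amino member to have the lower barrier, by a clear margin.

Now the energies, with the convention stated once: what follows is electronic energy at ωB97M-V/def2-TZVP on geometries from B3LYP-D3(BJ)/def2-SVP in the gas phase wherever nothing else is named, with each barrier counted from the minimum at the reactant end of the path. On the order of the two barriers, the blind forecast that the amino member would have the lower barrier holds: the barrier in electronic energy above the minimum at the reactant end of the path at ωB97M-V/def2-TZVP//B3LYP-D3(BJ)/def2-SVP in the gas phase for the amino member, 59.1 kcal/mol, is lower than that for the methyl member, 64.6 kcal/mol. The calculation gives the difference directly: the barrier in electronic energy above the minimum at the reactant end of the path at ωB97M-V/def2-TZVP//B3LYP-D3(BJ)/def2-SVP in the gas phase of the amino member lies 5.5 kcal/mol below that of the methyl member. On the size of the gap, the blind forecast of 3.0 kcal/mol for the gap by which the amino member would lie below the other, both barriers taken in electronic energy above the minimum at the reactant end of the path at ωB97M-V/def2-TZVP//B3LYP-D3(BJ)/def2-SVP in the gas phase, came out 2.5 kcal/mol too small.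

Next, the two transition states. For the bond changes, by bond order is meant the Wiberg bond order in the IAO basis, at B3LYP-D3(BJ)/def2-SVP. Taking C2-O7 and C5-O7 in turn, the calculation finds that the two members are about the same in the mean share of their change in bond order that the two forming and breaking bonds have made, the share of its change in bond order that C5-O7 has made, the share of its change in bond order that C2-O7 has made and the synchronicity, all at the transition state. As for the place on the path, the transition state is central in both members. Where the step ends is the remaining question, and the reaction energy in electronic energy between the minima at the two ends of the path at ωB97M-V/def2-TZVP//B3LYP-D3(BJ)/def2-SVP in the gas phase for the amino member, 22.7 kcal/mol, is lower than that for the methyl member, 26.6 kcal/mol.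

At the level of the geometries themselves the calculation gives a 57.1 kcal/mol barrier in electronic energy above the minimum at the reactant end of the path at B3LYP-D3(BJ)/def2-SVP in the gas phase for the amino member. Beside it stands a 63.2 kcal/mol barrier in electronic energy above the minimum at the reactant end of the path at B3LYP-D3(BJ)/def2-SVP in the gas phase for the methyl member.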